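Which bonds have to be made and broken to take `CC(C)/[CH:2]=[S+:9]/[O-:6].C[C:8](C(=O)C(F)(F)F)=[CH2:4]>>CC(C)[C@H:2]1[S:9][O:6][C@:8](C)(C(=O)C(F)(F)F)[CH2:4]1` from left to right, and how far does its barrier depend on the calculation?

Two bonds have to be made, C2-C4 and O6-C8. Of the drawn double bonds, C2-S9 drops to a single bond and C4-C8 drops to a single bond. The step drawn here, read from left to right, is a 1,3-dipolar cycloaddition of a sulfine (a thiocarbonyl oxide) to an alkene.

Let us take the molecules in turn. The left-hand molecule, `CC(C)/[CH:2]=[S+:9]/[O-:6]`, is the sulfine. Its carbon, C2, carries one hydrogen and an isopropyl group and is double-bonded to S9. S9 bears a formal positive charge and is singly bonded to O6, which bears a formal negative charge. The chain C2, S9, O6 has S9 in its middle and C2 and O6 as its two ends.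

The partner, `[CH2:4]=[C:8](C)C(=O)C(F)(F)F`, is the alkene. Its double bond joins C4, a methylene end with two hydrogens, to C8. C8 carries a methyl group and a ketone carbonyl, and the other side of that carbonyl bears a trifluoromethyl group.

The end C2 bonds to the methylene end C4, and the end O6 bonds to C8, the carbon with the two substituents. No bond is drawn as breaking, and the S9-O6 link is drawn as a single bond on both sides of the arrow.

The product, `CC(C)[C@@H:2]1[CH2:4][C@@:8](C)(C(=O)C(F)(F)F)[O:6][S:9]1`, holds a new ring of five atoms, running C2, S9, O6, C8, C4, and its formal charges are gone. C2 now bears its hydrogen, the isopropyl group, S9 and C4, while C8 bears the methyl group, the ketone group, O6 and C4. Both carbons are drawn as stereocentres.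

On geometries from B3LYP-D3(BJ)/def2-SVP throughout: electronic energies in the gas phase, with barriers from the complex of the two partners. The two molecules first bind to a complex that lies 9.4 kcal/mol below them at B3LYP-D3(BJ)/def2-SVP; from the separated molecules the saddle point stands at 1.9 kcal/mol: the barriers here count from the complex, where the climb starts. The depth of the complex is no sharp number here: in a double-zeta basis close partners borrow each other's basis functions, and that lowers both the complex and the transition state by a few kcal/mol against the separated molecules. At B3LYP-D3(BJ)/def2-SVP this step's barrier is 11.3 kcal/mol, at B3LYP-D3(BJ)/def2-TZVP 16.3 kcal/mol: a move by +5.0 kcal/mol. Among the 450 steps of its class computed alike the median move is +5.7 kcal/mol; between +4.5 kcal/mol and +6.9 kcal/mol lie eight of ten: this step lies inside that span. In eight of ten or more of these steps the class's median, added to the barrier at B3LYP-D3(BJ)/def2-SVP, gave the barrier at B3LYP-D3(BJ)/def2-TZVP to within 1.2 kcal/mol: on a next step of the class computed alike allow for that much. On this step itself 11.3 kcal/mol with the median added gives 17.0 kcal/mol, 0.7 kcal/mol from the 16.3 kcal/mol at B3LYP-D3(BJ)/def2-TZVP: within that allowance; taken as it is, the barrier at B3LYP-D3(BJ)/def2-SVP misses that at B3LYP-D3(BJ)/def2-TZVP by 5.0 kcal/mol; this step is one of the 450 steps counted.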